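Study notes, for later. What the forecaster could see: the structures, the bonds that change, the level, the medium and the question asked. What it lacked: every number of the calculation.

The reaction as drawn: `Clc1cccc([N:6]=[N+:4]=[N-:8])c1.C[C:1]#[C:9]C(F)F>>C[c:1]1[n:8][n:4][n:6](-c2cccc(Cl)c2)[c:9]1C(F)F`. The step drawn here, read from left to right, is a 1,3-dipolar cycloaddition of an azide to an alkyne. Partner A is `[N-:8]=[N+:4]=[N:6]c1cccc(Cl)c1`, which bears N4, N6 and N8, and partner B is `C[C:1]#[C:9]C(F)F`, which bears C1 and C9.

Reading the drawing: N6 is the azide nitrogen bonded to the aryl ring, and the chlorine stands meta on that ring. N4 is the central nitrogen and N8 the terminal one. C1 bears a methyl group and C9 a difluoromethyl group. N6-C9 and N8-C1 are the two bonds that form. The product holds a five-membered ring of three nitrogens and two carbons.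

The forecaster judged the partners a fairly well-matched pair. It reasoned that the azide would have to bend against its preference. The forecaster also reasoned that the stabilization of the product would come only once both new bonds had largely formed. From that the forecaster inferred a height for the barrier above the complex of the two partners.

For the lengths, the forecaster thought that N6 carried the larger share of the azide's nucleophilic character. It reasoned that the difluoromethyl group would make C9 the more electrophilic carbon, which is probably mistaken, as such a group usually makes the far carbon, C1, the more electrophilic one. The forecaster concluded that N6-C9 should be the more advanced bond at the saddle, and that it should be the shorter of the two. N8-C1 would then trail as the bond from the terminal nitrogen to the methyl-bearing carbon.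

For the look of the saddle, the forecaster pictured a geometry between the open partners and the closed ring. It judged the step exothermic but not extremely so, and it concluded that the saddle should be central.

Now the calculation. Conventions first: the level is ωB97M-V/def2-TZVP//B3LYP-D3(BJ)/def2-SVP in the gas phase, the energies are given in electronic energy and a barrier is counted from the complex of the two partners, unless something else is named. The path runs in one stage. The saddle point has a single imaginary frequency of 375i cm-1.

The calculation gives a barrier of 24.7 kcal/mol in electronic energy above the complex of the two partners at ωB97M-V/def2-TZVP//B3LYP-D3(BJ)/def2-SVP in the gas phase. The blind forecast of 24.0 kcal/mol for the barrier in electronic energy above the complex of the two partners at ωB97M-V/def2-TZVP//B3LYP-D3(BJ)/def2-SVP in the gas phase turned out 0.7 kcal/mol too low, which counts as a hit. The full step comes with a -64.9 kcal/mol reaction energy in electronic energy between the minima at the two ends of the path at ωB97M-V/def2-TZVP//B3LYP-D3(BJ)/def2-SVP in the gas phase.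

On to the geometry. The optimised structure has N6-C9 measuring 2.22 Å at the transition state. The forecast of 2.17 Å for N6-C9 turned out 0.05 Å too short, which counts as a hit. For the other new bond the structure has N8-C1 measuring 2.12 Å. The forecast of 2.30 Å for N8-C1 turned out 0.18 Å too long. Side by side, N8-C1 at the transition state, 2.12 Å, is shorter than N6-C9, 2.22 Å. The blind forecast that N6-C9 would be the shorter bond does not hold. The closed ring has N6-C9 measuring 1.37 Å at the product end of the path and N8-C1 measuring 1.36 Å. As for the motion across the saddle, N8-C1 makes up 72% of the stretching of the two forming bonds in the imaginary mode, and N6-C9 makes up 28% of the stretching of the two forming bonds in the imaginary mode.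

The frontier orbitals begin with the HOMO of partner A at -6.6 eV at B3LYP-D3(BJ)/def2-SVP and the LUMO of partner A at -1.4 eV at B3LYP-D3(BJ)/def2-SVP. Opposite them stand the HOMO of partner B at -7.8 eV at B3LYP-D3(BJ)/def2-SVP and the LUMO of partner B at 0.2 eV at B3LYP-D3(BJ)/def2-SVP. Of the two crossings, the gap from the HOMO of partner B to the LUMO of partner A at B3LYP-D3(BJ)/def2-SVP, 6.5 eV, is smaller than the gap from the HOMO of partner A to the LUMO of partner B at B3LYP-D3(BJ)/def2-SVP, 6.8 eV.

For everything on bonding from here on, the charges are IAO charges and the bond orders are of Wiberg's kind, in the IAO basis, at B3LYP-D3(BJ)/def2-SVP. In partner A there is -0.24 e on N6 at the reactant end of the path beside -0.18 e on N6 at the transition state. Its terminal nitrogen has -0.17 e on N8 at the reactant end of the path beside -0.14 e on N8 at the transition state. In partner B there is -0.11 e on C9 at the reactant end of the path beside -0.08 e on C9 at the transition state. The methyl-bearing carbon has 0.01 e on C1 at the reactant end of the path beside 0.01 e on C1 at the transition state. Per partner, partner B has given up 0.03 e of charge at the transition state, and partner A has taken up 0.03 e of charge at the transition state.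

Next, the bonds themselves. The partners' own bonds show an N4-N8 bond order of 2.11 at the transition state and a C9-C1 bond order of 2.45. Among the new bonds, the bond order of N6-C9 at the transition state, 0.25, is smaller than that of N8-C1, 0.32. Measured as progress, N6-C9 stands at 21% of its change in bond order at the transition state, and N8-C1 stands at 24% of its change in bond order. At the transition state, N8-C1 and N6-C9 are about equally far along. On average the two forming bonds stand at 22% of their change in bond order at the transition state. The blind forecast that the transition state would be central does not hold: this is an early transition state.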